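Two drawings to keep in front of me: `C=[CH:13][NH:14]C.N[CH:11]=[O:6]>>C=[CH:13][O:6][C@H:11](N)[NH:14]C` is the first reaction and `[H]/[N:12]=[CH:9]/[CH:4](C)[C:2](N)=O.C[OH:1]>>C[O:1][CH:4](C)[CH:9]([NH2:12])[C:2](N)=O` is the second reaction. Which has the higher barrier in electronic energy and which in free energy, the methyl vinyl amine handing its vinyl group over to formamide's oxygen, or the imine amide taking up methanol while its amide group shifts along the chain, and is it the same reaction both times?

Left side of the first reaction. One partner is a secondary amine: the nitrogen N14 holds a methyl group, a hydrogen and a vinyl group. The vinyl group is attached through its inner carbon, C13, and has a methylene end beyond that. The other partner is formamide: C11 holds a hydrogen, an amino group and a double bond to O6. In this drawing hydrogens sit on the methyl group, the methylene end, C13, N14, C11 and the amino group.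

Four things change. N14-C11 forms. C13-O6 forms. N14-C13 breaks. C11-O6 drops to a single bond. Going round these bonds from N14 through C11, O6 and C13 back to N14 gives the ring of the reacting atoms, four atoms at the saddle point. At the end the vinyl group is bonded to O6, and O6 links C13 and C11 as an ether oxygen. C11 now carries four different groups: a hydrogen, the amino group, O6 and N14. The drawing gives that new stereocentre a defined sense. N14 keeps its hydrogen and its methyl group, and every hydrogen stays on the atom that held it at the start.

Now the second reaction. One partner is a short chain with an imine at one end: N12 is double-bonded to C9 and holds a hydrogen. C9 is joined to C4, which holds a methyl group and a hydrogen. C4 is joined to C2, the carbon of a primary amide group. The other partner is methanol, with O1 holding a methyl group and H1. In this drawing hydrogens sit on the two methyl groups, on C9 and C4, on N12, on the amide nitrogen and on O1.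

Three bonds form: C9-C2, C4-O1 and N12-H1. Two break: C4-C2 and O1-H1. C9-N12 drops to a single bond. Going round the changing bonds from C9 through C2, C4, O1, H1 and N12 back to C9 gives the ring of the reacting atoms, six atoms at the saddle point. So the amide group has moved from C4 to C9, a methoxy group now stands on C4, and N12 has become an amino group with the former H1 on it. C2 keeps its oxygen and its amino group throughout.

Next, the drawings beside each other. Each one starts with an amide group in it. In the first reaction that group's carbonyl is the double bond that opens; in the second reaction the amide carbonyl is drawn the same on both sides, and the double bond that opens belongs to the imine. Each drawing also trades one bond on a carbon for another: a carbon-nitrogen bond gives way to a carbon-oxygen bond at the vinyl carbon in the first reaction, and a carbon-carbon bond gives way to a carbon-oxygen bond at the methyl-bearing carbon in the second reaction. The vinyl double bond stands on both sides of the first reaction, and the second reaction has a carbon-carbon double bond on neither side. The drawings part in plenty of other ways too, from the groups they carry to the size of the ring. Side by side, in the second reaction a hydrogen is among the atoms whose bonds form or break, in the first reaction none is; both start from two molecules and end as one; the two are paired because their electronic barriers lie within 5.0 kcal/mol, their heavy atoms within three, they share no molecule and are not of one class.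

All barriers here stand at ωB97M-V/def2-TZVP on geometries from B3LYP-D3(BJ)/def2-SVP in the gas phase; each barrier is counted from the separated molecules. A frequency calculation at B3LYP-D3(BJ)/def2-SVP gives the zero-point and thermal terms; the temperature is 298.15 K. From electronic energy to free energy, the first reaction's barrier in kcal/mol reads 60.2 (electronic energy), 62.1 (zero-point energy added), 60.9 (enthalpy), 74.1 (free energy, harmonic, 1 atm), 72.7 (free energy, low modes after Grimme, 1 M). From electronic energy to free energy, the second reaction's barrier in kcal/mol reads 62.6 (electronic energy), 61.4 (zero-point energy added), 60.8 (enthalpy), 73.1 (free energy, harmonic, 1 atm), 71.1 (free energy, low modes after Grimme, 1 M). From 1 atm to 1 M both free-energy barriers fall by 1.9 kcal/mol at 298.15 K (RT ln 24.46): in each reaction two molecules become one saddle point. The low modes' treatment after Grimme moves the first reaction's barrier by +0.5 and the second's by -0.1 kcal/mol in the last step, apart from the standard state.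

In electronic energy the second reaction's barrier is the higher by 2.4 kcal/mol; in free energy (low modes after Grimme, 1 M) the first reaction's is, by 1.6 kcal/mol: the order has turned round. Step by step, the first reaction's barrier less the second's changes by +3.1 with zero-point energy, by -0.6 on the way to enthalpy, by +0.9 on the way to free energy and by +0.6 kcal/mol in the last step; a plus raises the first reaction's barrier against the second's. Of the four steps zero-point energy moves the gap most; in 57 of every 100 pairs of this kind (a hydrogen at the changing bonds in one reaction alone; both from two molecules to one) chosen as this one is, computed alike, in which one step leads at all, the same step leads; what zero-point energy gives, the step to enthalpy takes back in part. Adding zero-point energy moves the second reaction's barrier by -1.2 and the first reaction's by +1.9 kcal/mol: the second reaction's step is the lower.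

O1-H1 is the hydroxyl bond of methanol in the second reaction as drawn, and it breaks there. Counted off the drawings, the first reaction has ten bonds to hydrogen at its start and the second twelve. The first reaction has ten modes above 2,500 cm-1 in the two separate molecules and ten at the saddle point; the second has twelve and eleven; in both the first count equals the number of bonds to hydrogen atoms; in the second reaction one bond to hydrogen breaks, O1-H1, and one such mode is missing at the saddle point; in the first reaction none breaks and none is missing. Of the two zero-point steps the modes above 2,500 cm-1 give -0.1 in the first reaction and -5.6 kcal/mol in the second, the lower in the second reaction; all other modes together give +2.0 in the first and +4.4 kcal/mol in the second. As in 67 of 100 pairs of this kind, the reaction with a hydrogen among the atoms whose bonds form or break has the lower zero-point step; this share is counted over all pairs of the kind, and asks only which zero-point step is the lower. The modes above 2,500 cm-1 are the stretches of the bonds to hydrogen; in the second reaction the hydrogen whose bond breaks has no such stretch at the saddle point, and that stretch's zero-point energy comes off the barrier; the modes above 2,500 cm-1 put 5.5 kcal/mol between the two zero-point steps, and all other modes together close 2.4 kcal/mol of that gap again.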